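`C[C:8](=[N:7]/N)/[C:9](C)=[CH:5]/N`

One bond has to be made: C5-N7 forms, and nothing is broken outright. In the open chain `C[C:8](=[N:7]/N)/[C:9](C)=[CH:5]/N` the atoms N7, C8, C9 and C5 stand in a row, with a double bond between N7 and C8, a single bond between C8 and C9 and a double bond between C9 and C5. N7 carries an amino group, C5 carries another, and C8 and C9 each bear a methyl group. Joining the two ends of this row gives `C[C:8]1=[C:9](C)[C@@H:5](N)[N:7]1N`, a ring of four atoms as drawn. The other bonds of the row adjust in the same step. C9-C5 drops to a single bond. C8-C9 rises to a double bond. C8-N7 drops to a single bond. At the saddle point the reacting atoms form a ring of four atoms. The saddle point and the minima on both sides of it were optimised at B3LYP-D3(BJ)/def2-SVP in the gas phase; each of the other levels enters as a single point on those structures.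

How high is the climb from the open chain to this saddle point, and by how much does the answer differ when another level evaluates the same structures? A convention comes before any energy: unless something else is named, an energy here is an electronic energy at B3LYP-D3(BJ)/def2-SVP in the gas phase, and a barrier is counted from the minimum at the reactant end of the path.

The shifts come before the barriers, starting with the level that keeps the basis set of the optimisation. In the calculation, set against B3LYP-D3(BJ)/def2-SVP, B3LYP/def2-SVP//B3LYP-D3(BJ)/def2-SVP moves the barrier, counted from the minimum at the reactant end of the path, by 0.1 kcal/mol, which counts as about the same, both in electronic energy in the gas phase. Next comes a level with another basis set: set against B3LYP-D3(BJ)/def2-SVP, M06-2X/def2-TZVP//B3LYP-D3(BJ)/def2-SVP raises the barrier, counted from the minimum at the reactant end of the path, by 3.8 kcal/mol, both in electronic energy in the gas phase. For the remaining level, set against B3LYP-D3(BJ)/def2-SVP, ωB97M-V/def2-TZVP//B3LYP-D3(BJ)/def2-SVP raises the barrier, counted from the minimum at the reactant end of the path, by 2.1 kcal/mol, both in electronic energy in the gas phase.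

The barriers themselves come in the same order of levels. As computed, the barrier in electronic energy above the minimum at the reactant end of the path in the gas phase, always with the saddle point and the minima on both sides as optimised at B3LYP-D3(BJ)/def2-SVP, comes to 50.4 kcal/mol at B3LYP-D3(BJ)/def2-SVP, 50.5 kcal/mol at B3LYP/def2-SVP, 54.2 kcal/mol at M06-2X/def2-TZVP and 52.4 kcal/mol at ωB97M-V/def2-TZVP.

What does the closed ring cost against the open chain? For the level of the optimisation the calculation finds a reaction energy in electronic energy between the minima at the two ends of the path at B3LYP-D3(BJ)/def2-SVP in the gas phase that comes to 20.4 kcal/mol. The single points on the two minima yield a reaction energy in electronic energy between the minima at the two ends of the path at B3LYP/def2-SVP//B3LYP-D3(BJ)/def2-SVP in the gas phase that comes to 19.7 kcal/mol. Then comes a reaction energy in electronic energy between the minima at the two ends of the path at M06-2X/def2-TZVP//B3LYP-D3(BJ)/def2-SVP in the gas phase that comes to 19.0 kcal/mol. The series closes with a reaction energy in electronic energy between the minima at the two ends of the path at ωB97M-V/def2-TZVP//B3LYP-D3(BJ)/def2-SVP in the gas phase that comes to 17.3 kcal/mol.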